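Which groups sit on the reacting atoms? In `COC[C:7]#[N+:3][N-:9]/[CH:5]=[CH:4]/C`, C7 carries a methoxymethyl group and is triply bonded to N3, and C4 carries a methyl group and one hydrogen. C4 is double-bonded to C5, which bears one hydrogen and is joined to N9. N3 bears the formal positive charge and N9 the formal negative charge.

What stands on the other side? The product, `COC[C:7]1=[N:3][N:9]=[CH:5][C@H:4]1C`, is a five-membered ring with no formal charges.

As drawn, from left to right, this step is a 1,5-electrocyclisation of an N-vinyl nitrile imine.

Which bonds are new, and which are gone? C7-C4 is the new bond, and it closes the ring. C7-N3 is triple on the reactant side and double on the product side. N9-C5 rises to a double bond, and C5-C4 drops to a single bond. No pair of bonded atoms comes apart.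

What does C4 hold in the product? Its four partners are the methyl group, the hydrogen, C5 and C7, and the drawing marks it as a stereocentre.

By reaction energy is meant the difference between the reactant and the product, each at its lowest located minimum; one set of geometries, optimised at B3LYP-D3(BJ)/def2-SVP, serves both levels; the energies are electronic, in the gas phase.

This step's reaction energy is -36.2 kcal/mol at B3LYP-D3(BJ)/def2-SVP and -48.3 kcal/mol at ωB97M-V/def2-TZVP: a shift of -12.1 kcal/mol.

Over 153 counted steps of this class, the median shift is -11.4 kcal/mol and eight of ten fall between -12.7 kcal/mol and -10.4 kcal/mol; this step is among those counted and lies inside that span.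

For a further step in this class, take 11.4 kcal/mol off its reaction energy at B3LYP-D3(BJ)/def2-SVP to estimate the one at ωB97M-V/def2-TZVP, usually to within 1.3 kcal/mol, as far as that span reaches from the median; the margin tells how well the one level can stand in for the other in this class, not how accurate either is.

Applied to this step, the rule turns -36.2 kcal/mol into -47.6 kcal/mol (less 11.4 kcal/mol); at ωB97M-V/def2-TZVP the calculation gives -48.3 kcal/mol; the difference, 0.7 kcal/mol, is inside the margin; if the 11.4 kcal/mol is left out, the gap comes to 12.1 kcal/mol.

How often such an estimate holds was counted on some computed cases of the class; for further cases it may hold less often.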